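Notes to self on `Fc1ccccc1/[CH:6]=[CH:4]/[CH2:2][O:5][CH:3]=[CH2:9]>>Fc1ccccc1[C@@H:6]([CH2:9][CH:3]=[O:5])[CH:4]=[CH2:2]`. Start from what is drawn. The reactant `[CH2:9]=[CH:3][O:5][CH2:2]/[CH:4]=[CH:6]/c1ccccc1F` is an ether: O5 carries a vinyl group (C3 and the methylene end C9) on one side and the methylene carbon C2 on the other. C2 is joined to C4, and C4 is double-bonded to C6. C6 bears the fluorophenyl ring, with the fluorine on the ring carbon next to the point of attachment. In the product `[CH2:2]=[CH:4][C@H:6]([CH2:9][CH:3]=[O:5])c1ccccc1F`, C6 is a stereocentre holding the ring, a vinyl group and a chain that ends in an aldehyde.

The bond changes, read off both sides. C9-C6 forms. O5-C2 breaks. C3-O5 rises to a double bond, and C2-C4 rises to a double bond. C9-C3 drops to a single bond, and C4-C6 drops to a single bond. The reacting atoms C9, C3, O5, C2, C4 and C6 make a ring of six atoms at the transition state, and its shape is a chair.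

What one would expect from the structures alone. The forecaster reasoned that the aryl group is conjugated with the alkene in the reactant, and that this conjugation would be given up when C6 bonds to C9. It reasoned that the aryl group could in return support radical or cationic character at C6, so the barrier should land in the usual range for ethers of this kind. The forecaster argued that such support of positive character should let the breaking of the carbon-oxygen bond run ahead of the making of the carbon-carbon bond. The forecaster thought the reaction would release energy because a carbonyl group replaces an alkene, so the transition state should be early. The forecaster pictured a single smooth passage, and it expected no intermediate on the way.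

Now along the path. Conventions before anything else: the level is B3LYP-D3(BJ)/def2-SVP in the gas phase and the energies are given in electronic energy, unless something else is named; a barrier is counted from the minimum at the reactant end of the path. Also, bond orders are Wiberg bond orders in the IAO basis.

At the reactant end of the stretch, look at the two bonds that are drawn as made or broken: at 4% of the stretch of the path in which the bonds change the electronic energy at B3LYP-D3(BJ)/def2-SVP in the gas phase is 12.5 kcal/mol above the minimum at the reactant end of the path, with C9-C6 at 2.67 Å (bond order 0.05), O5-C2 at 1.51 Å (0.86).

Next thing to look at is the top of the profile. The climb comes out as a barrier in electronic energy above the minimum at the reactant end of the path at B3LYP-D3(BJ)/def2-SVP in the gas phase that comes to 25.7 kcal/mol. On the same geometries, the second method returns a barrier in electronic energy above the minimum at the reactant end of the path at ωB97M-V/def2-TZVP//B3LYP-D3(BJ)/def2-SVP in the gas phase that comes to 31.5 kcal/mol. On the height, the blind forecast of 30.0 kcal/mol for the barrier in electronic energy above the minimum at the reactant end of the path at B3LYP-D3(BJ)/def2-SVP in the gas phase came out 4.3 kcal/mol too high.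

Where does the top lie in the stretch? The transition state comes at 41% of the stretch of the path in which the bonds change. The blind forecast that the transition state would be early does not hold: judged by how far the bond changes have come, the transition state is central.

Past the top, check the same pair of distances again: at 51% of the stretch of the path in which the bonds change the electronic energy at B3LYP-D3(BJ)/def2-SVP in the gas phase is 24.6 kcal/mol above the minimum at the reactant end of the path, with C9-C6 at 2.29 Å (bond order 0.40), O5-C2 at 2.11 Å (0.26).

How do the two bonds stand relative to each other? O5-C2 is half changed at 34% of the stretch of the path in which the bonds change, and C9-C6 is half changed at 57% of that stretch. Now the sequence: the blind forecast that O5-C2 would change before C9-C6 along the path holds: along the path C9-C6 lags behind O5-C2.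

As for the number of stages, the forecast that the path would run in one stage holds: along the path the bonds change in one stage.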